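Which bonds change when this nitro-substituted aryl triene reacts, and how high is the barrier?

Let us begin at the two ends of the carbon chain, as drawn: `O=[N+]([O-])c1cccc([CH2:9]/[CH:1]=[CH:10]\[CH:2]=[CH:8]/[CH:6]=[CH2:7])c1>>O=[N+]([O-])c1cccc(\[CH:9]=[CH:1]/[CH:10]=[CH:2]\[CH:8]=[CH:6]/[CH3:7])c1`.

The step drawn here, read from left to right, is a [1,7]-sigmatropic hydrogen shift.

Take the left side. The chain has seven carbons, in the order C9, C1, C10, C2, C8, C6, C7. C9 is a methylene carbon: it bears H9, a second hydrogen and a benzene ring, and it is joined to C1. That ring is the one substituent on the chain. Its nitro group stands meta to the ring carbon that holds C9, and the group carries its formal charges as drawn, plus on nitrogen and minus on one oxygen. At the other end, C7 is a methylene carbon with two hydrogens, doubly bonded to C6. Between these ends, each of C1, C10, C2, C8 and C6 bears one hydrogen and nothing else. The three double bonds of the chain are C1-C10, C2-C8 and C6-C7, and the single bonds C9-C1, C10-C2 and C8-C6 alternate with them.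

Now the changes. H9-C9 breaks and H9-C7 forms, and these are the one bond lost and the one bond made. Every carbon-carbon link of the chain stays in place. C9-C1, C10-C2 and C8-C6 each rises to a double bond, and C1-C10, C2-C8 and C6-C7 each drops to a single bond. In the product, C7 is a methyl carbon holding the former H9, and C9 bears one hydrogen and the benzene ring and is doubly bonded to C1.

Counted from the reactant at its lowest located minimum; in this class one molecule passes through the saddle point; all at B3LYP-D3(BJ)/def2-SVP in the gas phase, the geometries and harmonic frequencies too.

Vibrations keep half a quantum each even at absolute zero: the zero-point energy; its change on the way to the saddle point goes into the barrier.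

18.9 kcal/mol in electronic energy, 16.3 kcal/mol with zero-point energy: a correction of -2.6 kcal/mol.

Over 333 counted reactions of the class: a median of -2.6 kcal/mol, -3.0 kcal/mol to -2.2 kcal/mol for four in five.

What to try on a further reaction of the class: take off 2.6 kcal/mol, allow a margin of 0.4 kcal/mol; at least four cases in five stayed inside that.

For this reaction the median correction gives 16.3 kcal/mol, the computed barrier 16.3 kcal/mol: a gap of 0.0 kcal/mol, inside the margin.

How often such an estimate holds was counted on some computed cases of the class; for further cases it may hold less often.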